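At the reactant end of the path, before any bond has started to change, there are two separate molecules. The step as drawn is `C=C[N:2]=[N+:1]=[N-:5].C[C:7]1=[CH:3]C1>>C=C[N:2]1[N:1]=[N:5][C@:7]2(C)C[C@H:3]12`. The step drawn here, read from left to right, is a 1,3-dipolar cycloaddition of an azide to an alkene.

What is the azide here? It is a chain of three nitrogen atoms, N2, N1 and N5, with N1 in the middle. As drawn, N1 bears the positive formal charge and N5 the negative one. N2 is the end of the chain that carries a substituent, a vinyl group, and N5 is the bare end.

What is the alkene? It is a methyl-substituted cyclopropene, a three-membered ring of carbon atoms with its double bond between C3 and C7. The third ring atom is a methylene group, joined to both C3 and C7. C7 bears the methyl group, and C3 bears a single hydrogen.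

Which bonds form? Two, both between the molecules, and each joins an end of the azide chain to a carbon of the double bond. N2-C3 forms, linking the nitrogen that carries the vinyl group to the ring carbon that bears the hydrogen. N5-C7 forms, linking the bare end of the chain to the ring carbon that bears the methyl group.

What happens to the bonds already there? As drawn, none breaks. N2-N1 drops to a single bond, and C3-C7 drops to a single bond. Between N1 and N5 the drawing has a double bond on both sides of the arrow, and the formal charges of the azide are gone from the product.

What stands at the product end? The product is a bicycle. A new five-membered ring runs through N2, N1, N5, C7 and C3, and it shares the bond between C3 and C7 with the three-membered ring, which is still there with its methylene group. N2 still carries the vinyl group, C7 the methyl group and C3 its hydrogen.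

What lies between the two ends? At the saddle point the five reacting atoms, N2, N1, N5, C7 and C3, form a ring.

Counted from the complex of the two partners, the energies are electronic, at B3LYP-D3(BJ)/def2-SVP in the gas phase; how far a bond has come is measured by the share made of its change in Wiberg bond order from end to end of the path. The barrier comes to 14.4 kcal/mol, the reaction energy to -47.6 kcal/mol. The saddle point has N2-C3 at 2.26 Å (bond order 0.24) and N5-C7 at 2.24 Å (bond order 0.26).

There the two forming bonds have come 25% of their way on the mean; in its class, 434 steps computed alike, the median is 35% and eight of ten lie between 26% and 39%: this step lies at the lower edge of that span, within a point of its end. Of these steps the half with a reaction energy of -21.0 kcal/mol or under has its saddle points at a median of 34%, the other half at 37%: in this class the bonds have come less far at the saddle points of the more downhill steps; this step is of the more downhill half. Three classes, computed alike and ordered by their median reaction energies, each with that median and, behind it, the median of how far the bonds have come at its saddle points: 158 steps of the kind a 1,3-dipolar cycloaddition of an azimine to an alkyne: -51.5 kcal/mol, 30%; this step's own class, 434 steps: -21.0 kcal/mol, 35%; 71 steps of the kind a 1,3-dipolar cycloaddition of nitrous oxide to an alkene: +0.9 kcal/mol, 42%. In this step's class the bonds have come within 9 points of the class's median in eight of ten or more of the steps: so much to allow for on a next step of the class; less far the more downhill that next step is. At the more reliable ωB97M-V/def2-TZVP the median reaction energy for the 1,3-dipolar cycloaddition of nitrous oxide to an alkene would be about -5 kcal/mol in place of +0.9 kcal/mol, so over half of the steps counted for it are downhill, not uphill.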